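`FC(F)c1ccc[n:3][c:6]1[N:9]=[N+:1]=[N-:7]`

Let us start with what is on the board. We have a six-membered ring that contains the nitrogen N3. Next to N3 stands the carbon C6, and C6 carries an azide group, joined through N9, with N1 in the middle of the chain and N7 at its end. As drawn, N1 has a formal plus charge and N7 a formal minus charge. The ring carbon on the other side of C6 carries a difluoromethyl group.

Here is the step: `FC(F)c1ccc[n:3][c:6]1[N:9]=[N+:1]=[N-:7]>>FC(F)c1ccc[n:3]2[n:7][n:1][n:9][c:6]12`

The step drawn here, read from left to right, is an azide-tetrazole ring closure.

Count along the chain from N3: C6, N9, N1, N7. The new bond is N3-N7, and it closes a five-membered ring of those five atoms, fused to the six-membered ring. The product is drawn with no formal charges.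

How high is the saddle point on the way to that bond? How much does that number differ from one level to the next? What does the dispersion term contribute, what does a change of basis set do, and what does a second functional do? And does the reaction energy keep its sign at every level?

The saddle point and the minima on both sides were optimised at B3LYP-D3(BJ)/def2-SVP. Every other level on our board is a single point on those structures.

Barriers are counted from the reactant at its lowest located minimum; unless something else is named they are given in electronic energy, in the gas phase, at B3LYP-D3(BJ)/def2-SVP. The saddle point of this step stands at a barrier of 20.3 kcal/mol in electronic energy above the reactant at its lowest located minimum at B3LYP-D3(BJ)/def2-SVP in the gas phase.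

Now the other levels, one after another. We start with a barrier of 20.9 kcal/mol in electronic energy above the reactant at its lowest located minimum at B3LYP/def2-SVP//B3LYP-D3(BJ)/def2-SVP in the gas phase. Next we change the basis set. The saddle point then stands at a barrier of 17.6 kcal/mol in electronic energy above the reactant at its lowest located minimum at B3LYP-D3(BJ)/6-31G(d)//B3LYP-D3(BJ)/def2-SVP in the gas phase. Then we return to the first basis set and change to a second functional. Here the board gets a barrier of 20.5 kcal/mol in electronic energy above the reactant at its lowest located minimum at PBE0-D3(BJ)/def2-SVP//B3LYP-D3(BJ)/def2-SVP in the gas phase.

Now the two ends of the step, taken in the same order. We begin with a reaction energy of 1.8 kcal/mol in electronic energy between the separate, relaxed molecules of the two sides at B3LYP-D3(BJ)/def2-SVP in the gas phase. The next entry is a reaction energy of 2.3 kcal/mol in electronic energy between the separate, relaxed molecules of the two sides at B3LYP/def2-SVP//B3LYP-D3(BJ)/def2-SVP in the gas phase. The other basis set brings a reaction energy of -1.7 kcal/mol in electronic energy between the separate, relaxed molecules of the two sides at B3LYP-D3(BJ)/6-31G(d)//B3LYP-D3(BJ)/def2-SVP in the gas phase. The second functional brings a reaction energy of -2.5 kcal/mol in electronic energy between the separate, relaxed molecules of the two sides at PBE0-D3(BJ)/def2-SVP//B3LYP-D3(BJ)/def2-SVP in the gas phase.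

Back to the barrier, again in the same order. We begin with the dispersion term: at B3LYP-D3(BJ)/def2-SVP, in electronic energy, the D3(BJ) dispersion term moves the barrier, counted from the reactant at its lowest located minimum, by 0.5 kcal/mol, which counts as about the same. Next comes the basis set: in electronic energy in the gas phase, the change from B3LYP-D3(BJ)/def2-SVP to B3LYP-D3(BJ)/6-31G(d)//B3LYP-D3(BJ)/def2-SVP lowers the barrier, counted from the reactant at its lowest located minimum, by 2.7 kcal/mol. We close with the second functional: in electronic energy in the gas phase, the change from B3LYP-D3(BJ)/def2-SVP to PBE0-D3(BJ)/def2-SVP//B3LYP-D3(BJ)/def2-SVP moves the barrier, counted from the reactant at its lowest located minimum, by 0.2 kcal/mol, which counts as about the same.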